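`O=[C:7]1[CH2:3][C:9](c2ccccc2)=[C:5](Cl)[CH2:1][O:8]1`

What does "the barrier" of the step below mean, and how high is it? The phenyl group sits on C9 and the chlorine on C5, the two carbons of the ring double bond. Two methylene groups flank that double bond: C3 links C9 to the carbonyl carbon C7, and C1 links C5 to the ring oxygen O8. The six-membered ring is closed by the bond from O8 to C7.

The step as drawn is `O=[C:7]1[CH2:3][C:9](c2ccccc2)=[C:5](Cl)[CH2:1][O:8]1>>O=[C:7]=[O:8].Cl[C:5]([C:9](c1ccccc1)=[CH2:3])=[CH2:1]`.

The step drawn here, read from left to right, is a retro-hetero-Diels-Alder loss of carbon dioxide from a 3,6-dihydro-2-pyranone to a diene.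

C3-C7 and C1-O8 break. C3-C9 and C5-C1 rise to double bonds, and C9-C5 drops to a single bond. O8-C7 gains double-bond character as C7 and O8 leave in the small product. The four carbons C1, C5, C9 and C3 stay behind in the diene.

The forecaster expected a thermal barrier typical of concerted extrusions of carbon dioxide from such rings. The forecaster reasoned that the phenyl group and the chlorine should lower it because both could delocalize developing pi density at the transition state. The forecaster expected a mildly downhill reaction in electronic energy because of the stability of carbon dioxide and the conjugated diene.

On the energies, what follows is electronic energy at ωB97M-V/def2-TZVP on geometries from B3LYP-D3(BJ)/def2-SVP in the gas phase wherever nothing else is named, with each barrier counted from the reactant at its lowest located minimum. The bare electronic energy comes first: the saddle point has a barrier of 45.1 kcal/mol in electronic energy above the reactant at its lowest located minimum at ωB97M-V/def2-TZVP//B3LYP-D3(BJ)/def2-SVP in the gas phase.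

The blind forecast of 33.0 kcal/mol for the barrier in electronic energy above the reactant at its lowest located minimum at ωB97M-V/def2-TZVP//B3LYP-D3(BJ)/def2-SVP in the gas phase lies 12.1 kcal/mol under the calculated value.

Zero-point energy is the vibrational energy that a molecule keeps even at absolute zero. With that term included, the climb stands at a barrier of 42.6 kcal/mol in electronic energy with zero-point energy above the reactant at its lowest located minimum at ωB97M-V/def2-TZVP//B3LYP-D3(BJ)/def2-SVP in the gas phase. Going from electronic energy to electronic energy with zero-point energy at B3LYP-D3(BJ)/def2-SVP in the gas phase lowers the barrier, counted from the reactant at its lowest located minimum, by 2.4 kcal/mol.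

Enthalpy comes next, with a barrier of 42.6 kcal/mol in enthalpy above the reactant at its lowest located minimum at ωB97M-V/def2-TZVP//B3LYP-D3(BJ)/def2-SVP in the gas phase. Free energy then brings a barrier of 43.2 kcal/mol in free energy (harmonic, 1 atm) above the reactant at its lowest located minimum at ωB97M-V/def2-TZVP//B3LYP-D3(BJ)/def2-SVP in the gas phase. The treatment of the low modes gives a barrier of 42.9 kcal/mol in free energy (low modes after Grimme, 1 atm) above the reactant at its lowest located minimum at ωB97M-V/def2-TZVP//B3LYP-D3(BJ)/def2-SVP in the gas phase. Going from electronic energy to free energy (low modes after Grimme, 1 atm) at B3LYP-D3(BJ)/def2-SVP in the gas phase lowers the barrier, counted from the reactant at its lowest located minimum, by 2.2 kcal/mol. For the other standard state, the calculation has a barrier of 43.2 kcal/mol in free energy (harmonic, 1 M) above the reactant at its lowest located minimum at ωB97M-V/def2-TZVP//B3LYP-D3(BJ)/def2-SVP in the gas phase and a barrier of 42.9 kcal/mol in free energy (low modes after Grimme, 1 M) above the reactant at its lowest located minimum at ωB97M-V/def2-TZVP//B3LYP-D3(BJ)/def2-SVP in the gas phase.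

The step ends in `O=C=O` and `C=C(Cl)C(=C)c1ccccc1`. The path has a reaction energy of -1.8 kcal/mol in electronic energy between the minima at the two ends of the path at B3LYP-D3(BJ)/def2-SVP in the gas phase. Its two ends also show a reaction energy of -1.5 kcal/mol in electronic energy between the minima at the two ends of the path at ωB97M-V/def2-TZVP//B3LYP-D3(BJ)/def2-SVP in the gas phase. The products, once apart, come to a reaction energy of 1.4 kcal/mol in electronic energy between the separate, relaxed molecules of the two sides at ωB97M-V/def2-TZVP//B3LYP-D3(BJ)/def2-SVP in the gas phase.

The blind forecast of -6.0 kcal/mol for the reaction energy in electronic energy between the separate, relaxed molecules of the two sides at ωB97M-V/def2-TZVP//B3LYP-D3(BJ)/def2-SVP in the gas phase lies 7.4 kcal/mol under the calculated value.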